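`CC(C)O[C@@H:9]1[C:4](C)=[CH:5][S:1]1>>CC(C)O/[CH:9]=[C:4](\C)[CH:5]=[S:1]` and `C[C:4]1=[CH:5][S:1][C@H:9]1c1ccoc1>>C/[C:4]([CH:5]=[S:1])=[CH:9]\c1ccoc1`.

As drawn, from left to right, either reaction is a four-electron ring opening of a 2H-thiete.

Both reactions start from the same core, a four-membered ring of one sulfur atom and three carbon atoms with one carbon-carbon double bond. In the isopropoxy member and the 3-furyl member alike, the ring runs S1, C5, C4, C9 and back to S1; the double bond is C5-C4, C4 carries a methyl group, C5 carries a hydrogen, and C9 is the saturated ring carbon, bonded to S1 and C4 and bearing one hydrogen. The bond changes are common to both members. S1-C9 breaks, which opens the ring. S1-C5 rises to a double bond, C4-C9 rises to a double bond, and C5-C4 drops to a single bond. The one group that is changed sits on C9, an atom of the breaking S1-C9 bond. In the isopropoxy member this group is joined to C9 through its oxygen atom. In the 3-furyl member it is joined to C9 through a carbon atom of the furan ring. Each product is an open chain: a thioaldehyde with C5 doubly bonded to S1 and with C4 doubly bonded to C9, which still bears the changed group.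

One set of geometries, from the gas phase, serves both media; for either member a barrier is the height above the reactant at its lowest located minimum; gaps of 1.0 kcal/mol or less are left uncalled; the kind of energy and the level stay the same throughout: electronic energy, at B3LYP-D3(BJ)/def2-SVP. The barriers in the gas phase are 8.8 kcal/mol for the isopropoxy member and 17.3 kcal/mol for the 3-furyl member; between the two lies a gap of 8.5 kcal/mol, the isopropoxy member being the lower. In a conductor-like polarizable continuum model of acetonitrile one finds a barrier of 6.4 kcal/mol for the isopropoxy member and of 15.1 kcal/mol for the 3-furyl member; between the two lies a gap of 8.7 kcal/mol, the isopropoxy member being the lower. Set against the gas phase, the conductor-like model of acetonitrile moves the isopropoxy member's barrier by -2.4 kcal/mol and the 3-furyl member's by -2.2 kcal/mol; taken as the 3-furyl member's barrier less the isopropoxy member's, the gap is +8.5 kcal/mol in the gas phase and +8.7 kcal/mol in the conductor-like model of acetonitrile, a move of 0.2 kcal/mol. Across 114 counted pairs of 91 reactions in this class, by size, the median move is 1.2 kcal/mol for a barrier and 0.4 kcal/mol for a gap, and eight gaps of ten move by 0.9 kcal/mol or less; among the 72 pairs with a called gap in the gas phase the order is the same in the conductor-like model of acetonitrile for 67, the other way round for none and too close to call for 5; this pair is among those counted. With a further pair of the class in view, take the gap in the gas phase as the estimate of the gap in the conductor-like model of acetonitrile, usually to within 0.9 kcal/mol; the barriers themselves move at least twice as far: 1.2 kcal/mol in the median against 0.4 kcal/mol; how true the continuum model is lies outside these numbers. Worked on this pair: a move of 0.2 kcal/mol, within the allowance of 0.9 kcal/mol; the pair's order holds: the isopropoxy member has the lower barrier in the gas phase and in the conductor-like model of acetonitrile.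

How often such an estimate holds was counted on some computed cases of the class; for further cases it may hold less often.

Outside that comparison, on the same geometries, the more reliable ωB97M-V/def2-TZVP gives gas-phase barriers of 14.4 kcal/mol for the isopropoxy member and 24.9 kcal/mol for the 3-furyl member.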